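I begin with what the forecaster could see: the structures, the bonds that change, the level and the medium. It could see no number of the calculation. I read the same drawing. The step as drawn is `CCC(=O)[C@@H](C)[c:8]1[n:7][s:9][c:2](=O)[o:4]1>>CCC(=O)[C@@H](C)[C:8]#[N+:7][S-:9].O=[C:2]=[O:4]`. As drawn, from left to right, this step is a loss of carbon dioxide from a 1,3,4-oxathiazol-2-one to a nitrile sulfide.

The ring on the left has five atoms: C8, N7, S9, C2 and O4. C2 carries the exocyclic oxygen. C8 carries the side chain, a tertiary carbon with a methyl group and a ketone. Two ring bonds break: C8-O4 and S9-C2. On the right C8 and N7 are triply bonded, S9 stands at the end of the chain, and C2 leaves with O4 in `O=C=O`.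

Now the forecast. The forecaster reasoned that both ring bonds would break together. The forecaster argued that the nitrile sulfide would be a poorly stabilised fragment. It thought the side chain on C8 should have a small influence, so the ring itself should set the energy. The forecaster guessed a figure for the barrier from that. For the geometry, the forecaster expected C2 to flatten readily toward a linear dioxide. S9-C2 should therefore stretch more in absolute terms. C8-O4 should stretch less because the emerging nitrile would already gain from the shortening of C8-N7. The forecaster guessed a length for each bond on those lines. The forecaster concluded that the transition state would be central.

I keep those guesses in mind and turn to the calculation. Energy comes next. What follows is electronic energy at ωB97M-V/def2-TZVP on geometries from B3LYP-D3(BJ)/def2-SVP in the gas phase wherever nothing else is named, with each barrier counted from the reactant at its lowest located minimum. I start with the balance of the whole step. The two sides stand apart by a 22.1 kcal/mol reaction energy in electronic energy between the separate, relaxed molecules of the two sides at ωB97M-V/def2-TZVP//B3LYP-D3(BJ)/def2-SVP in the gas phase.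

Now the climb to the saddle point. On the geometries optimised at B3LYP-D3(BJ)/def2-SVP, the saddle point's and those of the minima on both sides, the barrier in electronic energy above the reactant at its lowest located minimum in the gas phase comes to 33.4 kcal/mol at B3LYP-D3(BJ)/def2-SVP, 32.9 kcal/mol at B3LYP-D3(BJ)/def2-TZVP, 39.2 kcal/mol at PBE0-D3(BJ)/def2-SVP, 37.1 kcal/mol at ωB97X-D/6-311+G(d,p) and 40.5 kcal/mol at ωB97M-V/def2-TZVP. The blind forecast of 32.0 kcal/mol for the barrier in electronic energy above the reactant at its lowest located minimum at ωB97M-V/def2-TZVP//B3LYP-D3(BJ)/def2-SVP in the gas phase came out 8.5 kcal/mol too low.

I go to the geometry, one breaking bond at a time. The path opens with C8-O4 measuring 1.36 Å at the reactant end of the path. Then comes C8-O4 measuring 2.05 Å at the transition state. The forecast of 1.95 Å for C8-O4 came out 0.10 Å too short, which counts as a hit.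

The sulfur side is next. The path opens with S9-C2 measuring 1.79 Å at the reactant end of the path. Then comes S9-C2 measuring 2.17 Å at the transition state. The forecast of 2.35 Å for S9-C2 came out 0.18 Å too long. The guess that S9-C2 would stretch more than C8-O4 does not hold: C8-O4 has lengthened more at the transition state.

Lengths alone leave the bonding open, so I need two further measures. I fix the terms: by bond order is meant the Wiberg bond order in the IAO basis, by charge the IAO charge, at B3LYP-D3(BJ)/def2-SVP. I compare the two breaking bonds. The bond order of S9-C2 at the transition state, 0.55, is larger than that of C8-O4, 0.27. Two other bonds belong in the same view: C8-N7 with a bond order of 2.27 at the transition state and C2-O4 with a bond order of 1.53.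

Now the charges, each atom at both points. For the sulfur I set S9 with a charge of 0.34 e at the reactant end of the path beside S9 with a charge of 0.11 e at the transition state. For the ring oxygen I set O4 with a charge of -0.30 e at the reactant end of the path beside O4 with a charge of -0.45 e at the transition state. For the departing carbon I set C2 with a charge of 0.36 e at the reactant end of the path beside C2 with a charge of 0.51 e at the transition state. For the carbon that stays with nitrogen I set C8 with a charge of 0.32 e at the reactant end of the path beside C8 with a charge of 0.29 e at the transition state.

Last question: what does the path look like, and where on it does the saddle point stand? Along the path the bonds change in one stage. On the sequence, along the path S9-C2 lags behind C8-O4. I put the progress into figures. C8-O4 stands at 74% of its change in bond order at the transition state, and S9-C2 stands at 48% of its change in bond order. On average the two breaking bonds stand at 61% of their change in bond order. The blind forecast that the transition state would be central does not hold: this is a late transition state.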